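How high is the barrier for `COC(=O)[C:4]1=[C:5](c2ccc([N+](=O)[O-])cc2)[CH2:1][N:6]=[N:2][CH2:9]1>>COC(=O)[C:4]([C:5](c1ccc([N+](=O)[O-])cc1)=[CH2:1])=[CH2:9].[N:6]#[N:2]`, and how much does that number depend on the level of theory?

Start with the bonds, read off the drawing. C1-N6 and C9-N2 break, and those two are the bonds lost outright; no bond forms between atoms that were apart. The other changes are changes of order. C1-C5 rises to a double bond, and C4-C9 rises to a double bond. C5-C4 drops to a single bond. N2-N6 rises to a triple bond, and that pair of atoms leaves as dinitrogen.

Now walk round the reactant, a six-membered ring: C4, C5, C1, N6, N2, C9, and back to C4. The ester group stands on C4 and the para-nitrophenyl group on C5. C1 and C9 are the two methylene carbons, and they become the methylene ends of the open chain.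

As drawn, from left to right, this step is a retro-Diels-Alder loss of dinitrogen from a 3,6-dihydropyridazine to a diene.

The saddle point and the minima on both sides were optimised at B3LYP-D3(BJ)/def2-SVP in gas phase, and every other level below is a single point on those geometries. So there are three questions for the student to hold in mind. How high does the saddle point stand above the ring? How far does that number differ from one level to another on these geometries? And what does each level say about the two sides of the step?

Barriers are counted from the reactant at its lowest located minimum; unless something else is named they are given in electronic energy, in the gas phase, at B3LYP-D3(BJ)/def2-SVP.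

The ring has to cross a barrier of 10.1 kcal/mol in electronic energy above the reactant at its lowest located minimum at B3LYP-D3(BJ)/def2-SVP in the gas phase. The first single point returns a barrier of 10.3 kcal/mol in electronic energy above the reactant at its lowest located minimum at B3LYP/6-31G(d)//B3LYP-D3(BJ)/def2-SVP in the gas phase. The second, with another method and another basis set, brings a barrier of 11.6 kcal/mol in electronic energy above the reactant at its lowest located minimum at M06-2X/6-311+G(d,p)//B3LYP-D3(BJ)/def2-SVP in the gas phase. The third stands at a barrier of 13.2 kcal/mol in electronic energy above the reactant at its lowest located minimum at ωB97X-D/6-311+G(d,p)//B3LYP-D3(BJ)/def2-SVP in the gas phase. The fourth keeps the method of the third, changes the basis set, and yields a barrier of 13.1 kcal/mol in electronic energy above the reactant at its lowest located minimum at ωB97X-D/def2-TZVP//B3LYP-D3(BJ)/def2-SVP in the gas phase.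

Now the two ends of the step, the ring on one side and the open diene with dinitrogen on the other. In the same order of levels, the step carries a reaction energy in electronic energy between the separate, relaxed molecules of the two sides at B3LYP-D3(BJ)/def2-SVP in the gas phase that comes to -29.4 kcal/mol. The first single point assigns it a reaction energy in electronic energy between the separate, relaxed molecules of the two sides at B3LYP/6-31G(d)//B3LYP-D3(BJ)/def2-SVP in the gas phase that comes to -31.9 kcal/mol. The second assigns a reaction energy in electronic energy between the separate, relaxed molecules of the two sides at M06-2X/6-311+G(d,p)//B3LYP-D3(BJ)/def2-SVP in the gas phase that comes to -35.6 kcal/mol. The third has a reaction energy in electronic energy between the separate, relaxed molecules of the two sides at ωB97X-D/6-311+G(d,p)//B3LYP-D3(BJ)/def2-SVP in the gas phase that comes to -33.1 kcal/mol. The fourth has a reaction energy in electronic energy between the separate, relaxed molecules of the two sides at ωB97X-D/def2-TZVP//B3LYP-D3(BJ)/def2-SVP in the gas phase that comes to -34.3 kcal/mol.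

That leaves the second question, taken barrier by barrier against the level of the geometry, in the order used so far. For the first single point, in electronic energy in the gas phase, the change from B3LYP-D3(BJ)/def2-SVP to B3LYP/6-31G(d)//B3LYP-D3(BJ)/def2-SVP moves the barrier, counted from the reactant at its lowest located minimum, by 0.2 kcal/mol, which counts as about the same. For the second, in electronic energy in the gas phase, the change from B3LYP-D3(BJ)/def2-SVP to M06-2X/6-311+G(d,p)//B3LYP-D3(BJ)/def2-SVP raises the barrier, counted from the reactant at its lowest located minimum, by 1.5 kcal/mol. For the third, in electronic energy in the gas phase, the change from B3LYP-D3(BJ)/def2-SVP to ωB97X-D/6-311+G(d,p)//B3LYP-D3(BJ)/def2-SVP raises the barrier, counted from the reactant at its lowest located minimum, by 3.1 kcal/mol. And for the fourth, in electronic energy in the gas phase, the change from B3LYP-D3(BJ)/def2-SVP to ωB97X-D/def2-TZVP//B3LYP-D3(BJ)/def2-SVP raises the barrier, counted from the reactant at its lowest located minimum, by 3.0 kcal/mol.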